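`CO[C:4]([CH:1]=[CH2:9])=[CH2:3].N#C[C:7]#[C:6]C#N`

The ring of atoms in which the bonds change has six members: C3, C4, C1 and C9 from one molecule, C7 and C6 from the other. The reaction as drawn is `CO[C:4]([CH:1]=[CH2:9])=[CH2:3].N#C[C:7]#[C:6]C#N>>CO[C:4]1=[CH:1][CH2:9][C:7](C#N)=[C:6](C#N)[CH2:3]1`.

As drawn, from left to right, this step is a Diels-Alder reaction with an alkyne as the dienophile.

What stands on the left? The diene `[CH2:9]=[CH:1][C:4](=[CH2:3])OC` is an open chain of four carbons, running C3, C4, C1, C9, with a double bond at each end. The alkyne `N#C[C:7]#[C:6]C#N` is a chain with the triple bond C7-C6 at its centre.

What stands on the right? The product `COC1=CCC(C#N)=C(C#N)C1` is one molecule built on a six-membered carbon ring.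

Which bonds are new? Two bonds form, C9-C7 and C3-C6. Each joins an end of the diene to a carbon of the alkyne.

Which bonds change their order? The double bond C9-C1 drops to a single bond. The double bond C4-C3 drops to a single bond. The triple bond C7-C6 drops to a double bond. The single bond C1-C4 rises to a double bond.

What sits at the reacting atoms? C3 and C9 are methylene ends. C4 bears the methoxy group and C1 one hydrogen. C7 and C6 each bear one cyano group. With the same group on C7 and on C6, the two ways of pairing these atoms with C3 and C9 give one and the same product.

In this class two molecules become one; the geometries, the harmonic frequencies and the energies all come from one level, B3LYP-D3(BJ)/def2-SVP in the gas phase; both reaction energies are taken between the separate, relaxed molecules of the two sides, the reactant side's energy being taken off the product side's; free energies are for ideal gases at 298.15 K, each species at 1 atm.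

This step's reaction energy: -67.9 kcal/mol in electronic energy, -52.0 kcal/mol in free energy; the correction is +15.9 kcal/mol.

Two molecules end as one, so free motion has turned into vibration: the entropy term alone comes to +12.8 kcal/mol; beside the entropy term stands +3.1 kcal/mol of zero-point energy and thermal enthalpy.

Over all 22,021 computed steps in which two molecules become one, whatever their class, none larger than 28 non-hydrogen atoms, the corrections have their median at +18.1 kcal/mol; +16.1 kcal/mol to +19.7 kcal/mol holds four in five; where no class is known, add 18.1 kcal/mol to the electronic reaction energy and keep a margin of 2.0 kcal/mol. That count is mostly of cycloadditions, though, and a whole class of any kind can lie outside its margin, often at about 15 kcal/mol.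

The 121 steps counted for this class have their median correction at +16.6 kcal/mol, and four in five of the corrections lie between +15.6 kcal/mol and +19.0 kcal/mol; this step lies inside that range.

The class's rule gives a further step's reaction energy in free energy as its electronic reaction energy plus 16.6 kcal/mol, give or take 2.4 kcal/mol, that range's farthest reach from its median; such a margin covers the correction alone and says nothing of how accurate either reaction energy is.

Here the rule by the count of molecules yields -49.8 kcal/mol and the calculation -52.0 kcal/mol: a gap of 2.2 kcal/mol, outside that rule's margin of 2.0 kcal/mol.

The class's rule on this step: -67.9 kcal/mol plus 16.6 kcal/mol gives -51.3 kcal/mol, 0.7 kcal/mol from the computed -52.0 kcal/mol, inside the class's margin of 2.4 kcal/mol; of the two the class's rule lands nearer.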